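Bonds to make and break in `C[O:7][C:8](C)(N)[CH2:5][NH:4]C>>C[O:7][CH2:5][C:8](C)(N)[NH:4]C`: C8-N4 and C5-O7 form, C8-O7 and C5-N4 break. What changes in this step is this: a carbon-nitrogen bond forms, a carbon-oxygen bond forms, a carbon-nitrogen bond breaks and a carbon-oxygen bond breaks; the class of this step holds steps that start from one molecule, taken from two public data sets and computed anew, that share one pattern of such changes with it. Membership goes by the changing bonds and by which of them share an atom, not by what else the molecule bears; the largest member has 10 non-hydrogen atoms. Now the drawing itself, for when I come back to this. The reactant is an open chain, neutral as drawn, with no ring anywhere. The busy centre is C8, a carbon with four non-hydrogen neighbours: a methyl group, a primary amino group, the methoxy oxygen O7 and the methylene carbon C5. One carbon therefore carries both a nitrogen and an oxygen. C5 has two hydrogens and carries N4, the nitrogen of a secondary amine, whose other carbon neighbour is a methyl group and which has one hydrogen of its own. O7 has a methyl group on its other side. The stretch from O7 through C8 and C5 to N4 holds all the reacting atoms, with O7 at one end and N4 at the other. At the saddle point C5, N4, C8 and O7 make up a ring of four atoms. In the product C8 bears two nitrogens, the primary amino group and N4, beside its methyl group and C5, and C5 is a methylene carbon bearing the methoxy oxygen O7. The geometries come from B3LYP-D3(BJ)/def2-SVP; the barriers, electronic energies in the gas phase, count from the minimum at the reactant end of the path. This step's barrier reads 74.1 kcal/mol at B3LYP/def2-SVP and 74.4 kcal/mol at B3LYP-D3(BJ)/def2-SVP, a move by +0.3 kcal/mol. In its class, 107 steps computed alike, the same change comes to -0.2 kcal/mol in the median and to between -0.8 kcal/mol and +0.3 kcal/mol in eight of ten: this step lies at the upper edge of that span. In the median the class hardly moves, by -0.2 kcal/mol: what matters is the allowance; the barrier at B3LYP-D3(BJ)/def2-SVP of a next step computed alike is estimated by its barrier at B3LYP/def2-SVP with the class's median added, give or take 0.6 kcal/mol: of the steps counted, eight of ten or more bear that out. With nothing added this step's barriers at B3LYP/def2-SVP and at B3LYP-D3(BJ)/def2-SVP lie 0.3 kcal/mol apart; adding the median gives 73.9 kcal/mol and leaves 0.5 kcal/mol: within the allowance; on this step the median added makes the miss larger, not smaller. This step is itself among the 107 steps counted.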